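Look first at what hangs on the reacting atoms. In `Cl[C:2]1=[CH:5]C[CH:6]=[CH:4]1` a chlorine sits on C2, and C5 and C6 are both joined to the ring's methylene group. In `O=C[C:8](Br)=[CH2:9]` C8 carries a bromine and the aldehyde group, while C9 is a plain methylene end. What has to happen on the way to `O=C[C@@:8]1(Br)[C@H:6]2C[C@H:5]([C:2](Cl)=[CH:4]2)[CH2:9]1`? C5-C9 forms and C6-C8 forms. C5-C2, C4-C6 and C9-C8 each drop to a single bond, and C2-C4 rises to a double bond. At the saddle point the reacting atoms form a ring of six atoms, in the exo shape, with the aldehyde's carbonyl group s-cis to the C9-C8 double bond.

How high would you put the climb from the drawings alone? The forecaster reasoned that the aldehyde group pulls down the frontier orbital of the bromo enal and polarises its double bond. It thought the chlorine would leave the five-membered ring reasonably nucleophilic. It reasoned that the ends of the ring's four-carbon unit already lie close to each other, so the addition should come readily. The forecaster thought the s-cis form of the enal would add slightly to the climb. For the reaction energy, the forecaster argued that two pi bonds are traded for two sigma bonds, so a strong release should result.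

Before any energy, fix the convention: the level is ωB97M-V/def2-TZVP//B3LYP-D3(BJ)/def2-SVP in the gas phase and the energies are given in electronic energy, unless something else is named; a barrier is counted from the separated molecules. For this saddle point the calculation finds a 10.2 kcal/mol barrier in electronic energy above the separated molecules at ωB97M-V/def2-TZVP//B3LYP-D3(BJ)/def2-SVP in the gas phase. Now the height: the blind forecast of 14.5 kcal/mol for the barrier in electronic energy above the separated molecules at ωB97M-V/def2-TZVP//B3LYP-D3(BJ)/def2-SVP in the gas phase lies 4.3 kcal/mol over the calculated value. On the product side stands a -32.4 kcal/mol reaction energy in electronic energy between the separate, relaxed molecules of the two sides at ωB97M-V/def2-TZVP//B3LYP-D3(BJ)/def2-SVP in the gas phase. The blind forecast of -29.0 kcal/mol for the reaction energy in electronic energy between the separate, relaxed molecules of the two sides at ωB97M-V/def2-TZVP//B3LYP-D3(BJ)/def2-SVP in the gas phase lies 3.4 kcal/mol over the calculated value.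

What do you get if you change only the level? Keeping the structures of the saddle point and of the minima on both sides as B3LYP-D3(BJ)/def2-SVP gave them, the barrier in electronic energy above the separated molecules in the gas phase is 2.0 kcal/mol at B3LYP-D3(BJ)/def2-SVP, 6.1 kcal/mol at M06-2X/6-31G(d), 3.6 kcal/mol at PBE0-D3(BJ)/def2-TZVP, 10.9 kcal/mol at ωB97X-D/def2-TZVP and 10.2 kcal/mol at ωB97M-V/def2-TZVP. Take the shifts one by one. Set against B3LYP-D3(BJ)/def2-SVP, PBE0-D3(BJ)/def2-TZVP//B3LYP-D3(BJ)/def2-SVP raises the barrier, counted from the separated molecules, by 1.6 kcal/mol, both in electronic energy in the gas phase. Set against B3LYP-D3(BJ)/def2-SVP, M06-2X/6-31G(d)//B3LYP-D3(BJ)/def2-SVP raises the barrier, counted from the separated molecules, by 4.1 kcal/mol, both in electronic energy in the gas phase. Set against B3LYP-D3(BJ)/def2-SVP, ωB97X-D/def2-TZVP//B3LYP-D3(BJ)/def2-SVP raises the barrier, counted from the separated molecules, by 9.0 kcal/mol, both in electronic energy in the gas phase.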